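Which bonds are new on the product side of `Fc1cc(F)cc(/[CH:3]=[CH:5]/[CH2:2][O:6][C:4](C(Cl)(Cl)Cl)=[NH:9])c1>>Fc1cc(F)cc([C@@H:3]([NH:9][C:4](C(Cl)(Cl)Cl)=[O:6])[CH:5]=[CH2:2])c1`, which are gone, and what sits at the reacting atoms?

In the reactant, C3 carries one hydrogen and a phenyl ring with fluorine at both meta positions, and C4 carries a trichloromethyl group. As drawn, from left to right, this step is a [3,3]-sigmatropic rearrangement of an allylic imidate to an amide (the Overman type).

The reactant is an allylic imidate, with a chain of six atoms that runs from N9, which bears one hydrogen, through C4, O6, C2 and C5 to C3. In this chain N9 is double-bonded to C4, O6 is singly bonded to C4 and to the methylene carbon C2, and C5 is joined to C2 by a single bond and to C3 by a double bond drawn trans. The product is an amide: O6 is the carbonyl oxygen on C4, N9 links C4 to C3, and C5 and C2 make up a vinyl group with C2 as its methylene end. C3 in the product bears four different groups, namely hydrogen, the difluorophenyl ring, N9 and that vinyl group, and it is drawn as a stereocentre with one defined configuration.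

N9-C3 forms, and O6-C2 breaks. C4-O6 rises to a double bond, and N9-C4 drops to a single bond. C2-C5 rises to a double bond, and C5-C3 drops to a single bond.

One set of geometries, optimised at B3LYP-D3(BJ)/def2-SVP, serves both levels; each reaction energy is taken between the reactant and the product, each at its lowest located minimum; electronic energies in the gas phase are used throughout. For this step the calculation gives a reaction energy of -15.4 kcal/mol at B3LYP-D3(BJ)/def2-SVP and of -14.2 kcal/mol at ωB97M-V/def2-TZVP: a shift of +1.2 kcal/mol. In this class, with 279 steps counted, the median shift is +2.6 kcal/mol and eight of ten fall between +0.6 kcal/mol and +4.7 kcal/mol; this step, one of those counted, lies inside that span. As to a further step of the class, the reaction energy at ωB97M-V/def2-TZVP is estimated as the one at B3LYP-D3(BJ)/def2-SVP plus 2.6 kcal/mol, with a margin of 2.1 kcal/mol, that span's farthest reach from its median; such a margin covers the move from one level to the other and says nothing of the error left at the second. Applied to this step, the rule turns -15.4 kcal/mol into -12.8 kcal/mol (plus 2.6 kcal/mol); at ωB97M-V/def2-TZVP the calculation gives -14.2 kcal/mol, a gap of 1.4 kcal/mol, inside the margin.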